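Exam question: how high is the barrier of the step `c1c2[C@@H](C)[C@@H]3c4ccc([c:6]c4[C@@H](C)[C@H](c2ccc1O)C3)OC[CH:9]=[CH2:4]>>[C@H]1(C)[C@H]2C[C@@H](c3c1cc(O)cc3)[C@H](C)c1[c:6]3[C@@H:9]([CH2:4])COc3ccc21`?

The change drawn is a closure of a five-membered ring by an aryl radical onto an allyl group.

Answer. Begin with the drawn reactant. C6 is the radical centre, a carbon of a benzene ring that bears no hydrogen. On one side it neighbours the ring carbon that carries the oxygen, and on the other side a ring carbon that carries a bridge carbon with a methyl group. The oxygen holds the allyl group: a methylene group, then C9 with its hydrogen, then the terminal C4. The hydroxyl group stands on the other benzene ring.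

One bond forms, C9-C6. C4-C9 becomes single, and the product has its radical centre on C4. The new ring runs through C6, the oxygen-bearing ring carbon, the oxygen, the methylene group and C9.

How close are C9 and C6 in the transition state, and how much has the allyl double bond stretched there? The computation yields a C9-C6 distance of 2.33 Å at the saddle, beside a C4-C9 length of 1.34 Å at the saddle. For comparison, the reactant has C4-C9 measuring 1.32 Å at the path's start. The new bond in the product has C9-C6 at 1.53 Å at the end of the path, next to C4-C9 measuring 1.48 Å at the product end of the path.

Now the energies. The origin of the energies and geometries is a neural network potential named OrbMol v2. For all that comes next, gas-phase electronic energy is meant, measured from the minimum on the reactant side. This step has a barrier of 2.4 kcal/mol. Beyond the transition state lies the product, with a reaction energy of -33.5 kcal/mol, between the two end minima. The path began from one initial conformer. The potential was built to copy ωB97M-V/def2-TZVPD.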